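The forecaster could see the two reactants, `C[C:4](O)=[O:7]` and `N[CH:6](N)O`, the single product `C[C:4](O)([OH:7])[C:6](N)(N)O`, and the list of bonds that change. It could see no geometry of the saddle point and no energy. The drawn structures fix the bookkeeping. C6 carries two amino groups, a hydroxyl group and H6. C4 carries a methyl group, a hydroxyl group and the doubly bonded O7. Between reactants and product C6-C4 forms, H6-O7 forms and C6-H6 breaks, while C4-O7 drops to a single bond. The four reacting atoms C6, H6, O7 and C4 close a ring of four atoms at the transition state.

The forecaster reasoned that a hydrogen handed over within so small a ring would have to move in a bent and unfavourable arrangement, and it expected the addition of a saturated carbon-hydrogen bond to a carbonyl group to be intrinsically difficult. The forecaster thought that the two amino groups and the hydroxyl group on C6 would push electron density toward that carbon, so that H6 should be somewhat hydridic and the climb should be eased relative to a plain alkane. The forecaster argued that the hydroxyl group on C4 would donate into the carbonyl group, so that C4 should be a poor electrophile and the new carbon-carbon bond should offer little help. The forecaster judged that the product would lie roughly level with the reactants, so that no pull from the product side was expected. For the geometry, the forecaster pictured the hydrogen shared about evenly between its two partners, with the old bond to carbon expected to be stretched beyond its normal length and the new bond to oxygen expected to be long. The forecaster concluded that bond making and bond breaking would be roughly balanced, and it expected a transition state of central character.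

The geometry comes before the energies. The calculated saddle point shows lengths of 2.24 Å for C6-C4 and 1.22 Å for H6-O7 and 1.49 Å for C6-H6 at the transition state. A word on definitions: bond orders are Wiberg bond orders in the IAO basis and charges are IAO charges, at B3LYP-D3(BJ)/def2-SVP on the data set's geometries. On the hydrogen's old bond, C6-H6 has made 72% of its change in bond order at the transition state; on its new bond, H6-O7 has made 44% of its change in bond order. For the carbon-carbon bond, C6-C4 has made 32% of its change in bond order. By these bond orders, bond breaking runs ahead of bond making, where the forecaster had expected a rough balance. Over the whole set, on average the three forming and breaking bonds stand at 49% of their change in bond order, and the calculation gives a synchronicity of 0.77 at the transition state. The carbonyl bond shows a bond order of 1.13 for C4-O7 at the transition state. The charges in the ring are 0.34 e on H6 and -0.62 e on O7. H6 is thus positive at the saddle point, so the guess that it would be somewhat hydridic does not hold there.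

The height of the saddle point is the remaining question, and a convention is needed for it: energies are given in electronic energy at B3LYP-D3/TZVP in the gas phase, unless something else is named, and a barrier is counted from the separate reactants, each as the data set optimised it on its own. Bond orders and charges are ours, at B3LYP-D3(BJ)/def2-SVP on the geometries of the RGD1 data set; the energies are that set's own, at B3LYP-D3/TZVP; the set assigned the saddle point to this reaction with a trained classifier, and it reports no path followed from it at a DFT level. The calculation gives a barrier of 68.5 kcal/mol in electronic energy at B3LYP-D3/TZVP in the gas phase (above the separate reactants, each as the data set optimised it on its own). For the balance between the two sides it gives a -7.8 kcal/mol reaction energy in electronic energy at B3LYP-D3/TZVP in the gas phase (between the molecules of the two sides, each as the data set optimised it on its own). For the back reaction the calculation gives a reverse barrier in electronic energy at B3LYP-D3/TZVP in the gas phase (above the product as the data set optimised it on its own) that comes to 76.2 kcal/mol.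

The verdicts go item by item. On the barrier: the blind forecast of 48.0 kcal/mol for the barrier in electronic energy at B3LYP-D3/TZVP in the gas phase (above the separate reactants, each as the data set optimised it on its own) came out 20.5 kcal/mol too low. On the new bond to oxygen: the blind forecast of 1.25 Å for H6-O7 at the transition state came out 0.03 Å too long, which counts as a hit. On the breaking bond to carbon: the forecast of 1.40 Å for C6-H6 came out 0.09 Å too short, which counts as a hit. On the character of the saddle point: the blind forecast that the transition state would be central holds: this is a central transition state. A second calculation, at the more reliable ωB97M-V/def2-TZVP//B3LYP-D3(BJ)/def2-SVP and with each molecule at its lowest located minimum, gives this step a forward barrier of 79.6 kcal/mol.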